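`C=CC[N+:6](=[CH2:9])[O-:4].C1CC1[CH:7]=[CH2:8]>>C=CC[N:6]1[CH2:9][CH2:8][C@@H:7](C2CC2)[O:4]1`

`C=CC[N+:6](=[CH2:9])[O-:4].CC(=O)N[CH:7]=[CH2:8]>>C=CC[N:6]1[CH2:9][CH2:8][C@H:7](NC(C)=O)[O:4]1`

One class holds both reactions shown: taken from left to right as drawn, either one is a 1,3-dipolar cycloaddition of a nitrone to an alkene.

The single change between the two structures lies on the alkene: the cyclopropyl member carries a cyclopropyl group on C7, bonded through one ring carbon, and the acetamido member carries an acetamido group there, bonded through its nitrogen. On the left-hand side of each reaction stand two separate molecules. One is common to both members: `C=CC[N+:6](=[CH2:9])[O-:4]`, in which N6 bears an allyl group, a double bond to the methylene carbon C9 and a single bond to O4, with a formal positive charge on N6 and a formal negative charge on O4. The other is the alkene, with C7 double-bonded to the terminal methylene carbon C8. On the right-hand side stands one molecule without formal charges, holding a ring of five atoms: N6, C9, C8, C7 and O4, in that sequence. For both members, C9-C8 forms and O4-C7 forms. C9-N6 drops to a single bond, and C8-C7 drops to a single bond. No bond between labelled atoms is gone. The changed group sits on C7 on both sides: on an alkene carbon on the left, on a ring carbon bonded to O4 and C8 on the right. In each case it stands directly on an atom whose bonds change.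

A difference of 1.0 kcal/mol or less is too close to call; above that, the lower reaction energy is the more negative or less positive one; reactants and products keep the structures optimised at B3LYP-D3(BJ)/def2-SVP, at whichever level their energy is computed; gas phase and electronic energy are common to the four reaction energies; both reaction energies are defined alike: the difference between the separate, relaxed molecules of the two sides, with the left-hand side subtracted.

The reaction energies at B3LYP-D3(BJ)/def2-SVP are -31.9 kcal/mol (the cyclopropyl member) and -32.2 kcal/mol (the acetamido member): too close to call, the difference being 0.3 kcal/mol.

For the reaction energy at ωB97M-V/def2-TZVP the calculation returns -35.7 kcal/mol for the cyclopropyl member and -37.1 kcal/mol for the acetamido member: the acetamido member is lower in reaction energy by 1.4 kcal/mol.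

Subtracting the cyclopropyl member's reaction energy from the acetamido member's gives the energy of a formal exchange: the acetamido member's reaction forwards, the cyclopropyl member's backwards.

As the level changes, the cyclopropyl member's reaction energy shifts by -3.8 kcal/mol, the acetamido member's by -4.9 kcal/mol; that takes the difference from -0.3 kcal/mol to -1.4 kcal/mol: a change of 1.1 kcal/mol.

The count for this class covers 278 pairs built from 342 reactions: a reaction energy shifts by 3.6 kcal/mol in the median, a difference by 0.8 kcal/mol (sizes only); eight in ten differences change by 1.7 kcal/mol at most; ranking is possible at B3LYP-D3(BJ)/def2-SVP for 191 pairs: at ωB97M-V/def2-TZVP the ranking comes out the same in 161, opposite in 1, too close to call in 29; this pair was itself counted.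

In the case of one more pair from this class, carry the difference at B3LYP-D3(BJ)/def2-SVP over unchanged; eight times out of ten the difference at ωB97M-V/def2-TZVP lies within 1.7 kcal/mol of that; of the 191 ranked pairs the ranking survives in 161; for a single reaction energy the median shift is 3.6 kcal/mol, two times the difference's 0.8 kcal/mol or more; whether either level is right in itself, these counts do not say.

For this pair the rule is off by 1.1 kcal/mol, a miss within the 1.7 kcal/mol that covers eight pairs in ten; and a ranking is possible at ωB97M-V/def2-TZVP (the acetamido member lower) but not at B3LYP-D3(BJ)/def2-SVP.

How often such an estimate holds was counted on some computed cases of the class; for further cases it may hold less often.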